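`CC(C)/[CH:3]=[S+:6]/[O-:5].Fc1ccc([C:9]#[CH:2])cc1`

The bonds C3-C9 and O5-C2 have to be made in the reaction `CC(C)/[CH:3]=[S+:6]/[O-:5].Fc1ccc([C:9]#[CH:2])cc1>>CC(C)[C@@H:3]1[S:6][O:5][CH:2]=[C:9]1c1ccc(F)cc1`. No bond is drawn as breaking outright. C3 is the sulfine carbon, carrying one hydrogen and the isopropyl group, and it is doubly bonded to S6, which carries O5. S6 bears the formal positive charge and O5 the formal negative charge. In the alkyne, C9 carries the para-fluorophenyl group and C2 carries the terminal hydrogen. As drawn, from left to right, this step is a 1,3-dipolar cycloaddition of a sulfine (a thiocarbonyl oxide) to an alkyne. The two new bonds link the ends of the chain C3, S6, O5 to the two alkyne carbons: C3 goes to C9, the carbon with the aryl group, and O5 goes to C2, the carbon with the hydrogen. In the drawn product the ring has five atoms, C3, S6, O5, C2 and C9, with the isopropyl group still on C3 and the aryl group still on C9. C3-S6 drops to a single bond. The triple bond C9-C2 is drawn as a double bond in the ring. Both formal charges are gone as drawn, and C3, now bonded to a hydrogen, the isopropyl group, S6 and C9, is a stereocentre.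

Nothing in the drawing says where along the path the energy maximum falls, or how C3-C9 and O5-C2 stand there; those are questions for the calculation. Throughout, unless something else is named, an energy here is an electronic energy at B3LYP-D3(BJ)/def2-SVP in the gas phase, and a barrier is counted from the complex of the two partners. For the bonds, by bond order is meant the Wiberg bond order in the IAO basis.

Where on the path does the transition state lie? The transition state lies at 37% of the stretch of the path in which the bonds change. Judged by how far the bond changes have come, the transition state is early. What do C3-C9 and O5-C2 look like at that point? At 37% of the stretch of the path in which the bonds change the electronic energy at B3LYP-D3(BJ)/def2-SVP in the gas phase is 18.3 kcal/mol above the complex of the two partners, with C3-C9 at 2.37 Å (bond order 0.28), O5-C2 at 1.96 Å (0.39). How high is the barrier? The calculation gives an 18.3 kcal/mol barrier in electronic energy above the complex of the two partners at B3LYP-D3(BJ)/def2-SVP in the gas phase. Beside it stands a 27.0 kcal/mol barrier in electronic energy above the complex of the two partners at ωB97M-V/def2-TZVP//B3LYP-D3(BJ)/def2-SVP in the gas phase. The path has a single stage.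

Beyond the transition state, C3-C9 and O5-C2 are again the bonds to read. At 97% of the stretch of the path in which the bonds change the electronic energy at B3LYP-D3(BJ)/def2-SVP in the gas phase is 36.2 kcal/mol below the complex of the two partners, with C3-C9 at 1.64 Å (bond order 0.93), O5-C2 at 1.38 Å (1.05). The point at 97% of that stretch is not the path's end: its energy stands 21.3 kcal/mol above the minimum at the product end of the path. The step carries a -57.5 kcal/mol reaction energy in electronic energy between the minima at the two ends of the path at B3LYP-D3(BJ)/def2-SVP in the gas phase. A basis as small as def2-SVP describes oxidised sulfur poorly. On the same geometries the more reliable ωB97M-V/def2-TZVP gives this step a reaction energy of -46.7 kcal/mol.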